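Which groups sit on the reacting atoms of `COC(=O)C[N+:6]([BH3-:3])=[C:4](C)C>>COC(=O)C[N:6]([BH2:3])[CH:4](C)C`? On the left, B3 carries three hydrogens, H3 among them, and is bonded to N6. B3 bears a formal negative charge and N6 a formal positive one. N6 is double-bonded to C4 and also carries a methylene group, which leads on to the carbonyl carbon of a methyl ester. C4 carries two methyl groups.

As drawn, from left to right, this step is a hydride shift from boron to carbon in the Lewis adduct of a borane and an imine.

The step starts from the Lewis adduct of the borane and the imine, and the B-N bond stays; the saddle point and the path are computed here for that adduct alone, in the gas phase.

Which bonds change, and between which atoms? H3 passes from B3 to C4: B3-H3 breaks and H3-C4 forms. C4-N6 drops to a single bond.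

What stands on the right? B3 carries two hydrogens and N6 has three single bonds, to B3, C4 and the methylene group, with no formal charge on either atom. C4 carries the former H3, its two methyl groups and N6, four single bonds in all.

One level serves throughout, B3LYP-D3(BJ)/def2-SVP, and the energies are electronic; the geometries are those optimised in the gas phase, and a solvent model enters by single-point energies on them; each barrier stands above the reactant at its lowest located minimum.

For this step the calculation gives a barrier of 26.0 kcal/mol in the gas phase and of 27.9 kcal/mol in a conductor-like polarizable continuum model of toluene: the change of medium shifts the barrier by +1.9 kcal/mol.

With 108 steps of this class counted, the median shift of the barrier is +1.4 kcal/mol; eight of ten lie between +1.0 kcal/mol and +1.8 kcal/mol; this step is one of the counted; it lies above that span.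

Where a further step of this class comes in, add 1.4 kcal/mol to the value in the gas phase, and the result estimates that step's barrier in the conductor-like model of toluene; the margin that goes with the estimate is 0.4 kcal/mol, the span's greatest distance from the median; the margin tells how well the one medium's barrier can stand in for the other's, nothing on the continuum model's accuracy.

On the present step 26.0 kcal/mol plus 1.4 kcal/mol comes out at 27.4 kcal/mol, while the conductor-like model of toluene gives 27.9 kcal/mol, and that leaves 0.5 kcal/mol, outside the margin; with nothing added the gap would be 1.9 kcal/mol.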